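Start with the bonds to look at in `C[S@:2](=O)[O:6][CH2:3][C:1](c1c(F)c(F)c(F)c(F)c1F)=[CH2:5]>>C[S@@:2](=O)([CH2:5][C:1](c1c(F)c(F)c(F)c(F)c1F)=[CH2:3])=[O:6]`. C5-S2 forms. C3-O6 breaks. The step drawn here, read from left to right, is a [2,3] rearrangement of an allyl sulfinate to an allyl sulfone. On the left stands a sulfinate ester. Its sulfur, S2, carries a methyl group, one doubly bonded oxygen and O6, and O6 is singly bonded to the methylene carbon C3. C3 is attached to C1, which bears a pentafluorophenyl ring and is doubly bonded to the terminal methylene carbon C5. On the right stands a methyl sulfone. S2 there carries a methyl group, two doubly bonded oxygens, one of which is O6, and the methylene carbon C5. C5 is singly bonded to C1, which bears the pentafluorophenyl ring and is doubly bonded to C3, now the terminal methylene carbon. The three-carbon unit is attached to its sulfur group through C3 on the left and through C5 on the right, with oxygen as the link on one side and sulfur as the link on the other. C1-C3 rises to a double bond, and C5-C1 drops to a single bond. O6-S2 rises to a double bond. S2 has three atoms attached in the reactant and four in the product. It is drawn as a stereocentre on the left, and on the right its two oxygens are both doubly bonded. At the transition state the reacting atoms form a ring of five atoms. One set of geometries, optimised at B3LYP-D3(BJ)/def2-SVP, serves both levels; all energies are electronic energies in the gas phase; each reaction energy is taken between the reactant and the product, each at its lowest located minimum. At B3LYP-D3(BJ)/def2-SVP this step's reaction energy is 2.8 kcal/mol; at ωB97M-V/def2-TZVP it is -11.6 kcal/mol: the reaction energy shifts by -14.4 kcal/mol; so the reaction energy changes sign with the level. In this class, with 97 steps counted, the median shift is -14.6 kcal/mol and eight of ten fall between -15.5 kcal/mol and -13.5 kcal/mol; this step is among those counted and lies inside that span. As to a further step of the class, take 14.6 kcal/mol off its reaction energy at B3LYP-D3(BJ)/def2-SVP to estimate the one at ωB97M-V/def2-TZVP, usually to within 1.1 kcal/mol, that span's farthest reach from its median; such a margin covers the move from one level to the other and says nothing of the error left at the second. This step by the rule: 2.8 kcal/mol less 14.6 kcal/mol comes to -11.8 kcal/mol, against -11.6 kcal/mol at ωB97M-V/def2-TZVP, 0.2 kcal/mol away, inside the margin.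

How often such an estimate holds was counted on some computed cases of the class; for further cases it may hold less often.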